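One bond has to be made and two have to be broken in this step: `CC(=O)N[CH2:4][CH2:5][Se@@:7](C)=[O:3]>>CC(=O)N[CH:4]=[CH2:5].C[Se:7][OH:3]`. The step drawn here, read from left to right, is a selenoxide syn elimination. H4-O3 is the new bond, while H4-C4 breaks and C5-Se7 breaks. H4 passes from C4 to O3. The left side is one molecule, an acetamide whose nitrogen carries a two-carbon chain: C4 is the carbon on that nitrogen and bears H4 and one further hydrogen, and C5 is a methylene carbon bonded to Se7. Se7 carries a methyl group and O3, the oxygen drawn with a double bond, and the selenium is drawn as a stereocentre. The right side is two molecules. One is the enamide `[CH2:5]=[CH:4]NC(C)=O`, in which C4-C5 rises to a double bond and C5 is a terminal methylene. The other is `C[Se:7][OH:3]`, with the methyl group and O3 on Se7 and the former H4 on O3, its selenium-oxygen bond drawn single. Electronic energies in the gas phase are used throughout; reaction energies are differences between the separate, relaxed molecules of the two sides; the geometries come from B3LYP-D3(BJ)/def2-SVP and stay the same at both levels. For this step the calculation gives a reaction energy of -8.0 kcal/mol at B3LYP/def2-SVP and of 0.1 kcal/mol at B3LYP-D3(BJ)/def2-SVP; the shift is +8.1 kcal/mol; so the reaction energy changes sign with the level. In this class, with 99 steps counted, the shift has a median of +8.2 kcal/mol, eight of ten from +6.4 kcal/mol to +11.7 kcal/mol; this step is among those counted and lies inside that span. On a further step of the class, add 8.2 kcal/mol to the value at B3LYP/def2-SVP, and the result estimates that step's reaction energy at B3LYP-D3(BJ)/def2-SVP, allowing 3.5 kcal/mol (how far that span reaches from its median); that margin is on the change of level alone. For this step the rule yields -8.0 kcal/mol plus 8.2 kcal/mol, that is 0.2 kcal/mol; at B3LYP-D3(BJ)/def2-SVP the calculation gives 0.1 kcal/mol, a gap of 0.1 kcal/mol, inside the margin.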